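In the reaction `O=[C:9]1[CH:1]=[C:4](c2ccccc2)[C@@H:8]1C(F)(F)F>>O=[C:9]=[CH:1]/[C:4](c1ccccc1)=[CH:8]\C(F)(F)F`, a phenyl group is bonded to C4, a trifluoromethyl group to the neighbouring C8, and the carbonyl oxygen to C9. On the left, C9, C1, C4 and C8 make up the four-membered ring of a cyclobutenone. C1 carries one hydrogen and is joined to C4 by the drawn double bond. C8 is the one saturated ring carbon: it carries a hydrogen and the trifluoromethyl group, and it is the stereocentre of the reactant. C9 closes the ring, with one bond to C1 and one to C8. The double bond C1-C4 shares no atom with the ring bond C9-C8. On the right, the ring is gone, and an open chain runs from the oxygen through C9, C1 and C4 to C8. Comparing the two sides, one bond breaks, C9-C8, and no new connection between atoms appears. C9-C1 rises to a double bond, so C9 now carries two cumulated double bonds, those of a ketene. C1-C4 drops to a single bond. C4-C8 rises to a double bond, so C8 is an alkene carbon and the stereocentre is lost. The phenyl group stays on C4 and the trifluoromethyl group stays on C8, and the product is a vinylketene. All of these changes belong to the same step, with one saddle point between the ring and the open chain. No structure was relaxed in a solvent: each number there rests on single points at the gas-phase geometries and is set against the gas phase; energies are electronic, at B3LYP-D3(BJ)/def2-SVP, the barrier counted from the minimum at the reactant end of the path; 0.5 kcal/mol or less counts as about the same. For this ring opening the calculation gives a barrier of 25.3 kcal/mol in the gas phase. For acetonitrile, the conductor-like model raises the barrier by 1.6 kcal/mol; SMD raises it by 1.6 kcal/mol. For toluene, the conductor-like model raises the barrier by 0.9 kcal/mol; SMD raises it by 0.9 kcal/mol. In the conductor-like model the barrier comes out 0.7 kcal/mol higher in acetonitrile than in toluene. The charges are IAO charges. The labelled atoms are the four ring carbons C9, C1, C4 and C8 of the reactant as drawn, where C9-C8 breaks, C9-C1 and C4-C8 rise to double bonds, and C1-C4 drops to a single bond. Signs aside, the labelled atoms bear 0.25 e more charge at the transition state than at the reactant end of the path. Of every 100 steps computed alike whose labelled atoms bear over 0.10 e more charge, signs aside, at the transition state, acetonitrile in the conductor-like model lowers the barrier in 64, leaves it about the same in 20 and raises it in 16: this step is one of the 16 with the higher barrier; in SMD acetonitrile raises this step's barrier.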